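Which bonds change in the step `Clc1cccc([CH2:2][C:5]Cl)c1>>Clc1cccc(/[CH:2]=[CH:5]/Cl)c1`, between which atoms, and what correction does its barrier take?

The reacting atoms are C2 and C5, the two carbons of the side chain on the ring. C2 is bonded to the ring, to C5, to H2 and to a second hydrogen that carries no label. C5 is bonded to C2 and to a chlorine atom, and these two neighbours are all it has. The step drawn here, read from left to right, is a 1,2-shift of hydrogen in a singlet carbene.

The reactant is a neutral molecule with one six-membered benzene ring. That ring bears two substituents, the side chain and a chlorine atom, and they stand meta to each other. The carbene centre is C5, with a chlorine atom directly on it. The aryl group and the two hydrogens sit on C2, the atom next to the carbene centre. The hydrogen that shifts is H2: it starts on C2, and C5 is its destination. The unnamed hydrogen stays on C2, and the ring and both chlorine atoms keep their bonds. Three bonds are involved in the change. H2-C2 breaks. H2-C5 forms. C2-C5 rises to a double bond. The product is an alkene, drawn with the ring and the chlorine atom trans across that new double bond: C2 now bears the ring and one hydrogen, and C5 bears the chlorine atom and the former H2.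

Both barriers count from the reactant at its lowest located minimum, at B3LYP-D3(BJ)/def2-SVP, with geometries and harmonic frequencies of that level, as an ideal gas at 298.15 K and 1 atm; in this class one molecule passes through the saddle point. Added here are the changes in zero-point energy and thermal enthalpy and the entropy term, which is minus the temperature times the change in entropy. The barrier goes from 8.9 kcal/mol in electronic energy to 8.0 kcal/mol in free energy: by -0.9 kcal/mol. In the 117 reactions counted for this class the median correction is -1.6 kcal/mol, four in five from -2.6 kcal/mol to -0.8 kcal/mol; here it lies inside that range. What to try on a further reaction of the class: take off 1.6 kcal/mol, allow a margin of 1.0 kcal/mol; at least four cases in five stayed inside that. For this reaction the median correction gives 7.3 kcal/mol, the computed barrier 8.0 kcal/mol: a gap of 0.7 kcal/mol, inside the margin.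

How often such an estimate holds was counted on some computed cases of the class; for further cases it may hold less often.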